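`C=C[N:7]=[N+:2]=[N-:4].C=CC(=O)[CH:9]=[CH2:5]`

The bonds N7-C5 and N4-C9 have to be made in the step `C=C[N:7]=[N+:2]=[N-:4].C=CC(=O)[CH:9]=[CH2:5]>>C=CC(=O)[C@@H:9]1[N:4]=[N:2][N:7](C=C)[CH2:5]1`. As drawn, neither of the remaining changes breaks a bond outright: C5-C9 drops to a single bond, N7-N2 drops to a single bond, and N2-N4 is drawn double on both sides. As drawn, from left to right, this step is a 1,3-dipolar cycloaddition of an azide to an alkene.

The azide `C=C[N:7]=[N+:2]=[N-:4]` is a chain of three nitrogen atoms. N7 carries a vinyl group and is double-bonded to N2, N2 bears the formal positive charge, and the terminal N4 bears the formal negative charge. The alkene `C=CC(=O)[CH:9]=[CH2:5]` is a ketone with two vinyl groups on its carbonyl carbon. One of these groups supplies C9, which is bonded to the carbonyl carbon, and the methylene end C5. The product `C=CC(=O)[C@@H:9]1[N:4]=[N:2][N:7](C=C)[CH2:5]1` contains a five-membered ring. Its members, in order, are N7, N2, N4, C9 and C5. The vinyl group on N7 and the carbonyl group on C9 stand outside the ring, and both are drawn unchanged.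

For the path that joins these structures, unless something else is named, an energy here is an electronic energy at B3LYP-D3(BJ)/def2-SVP in the gas phase and a barrier is counted from the complex of the two partners. By bond order is meant the Wiberg bond order in the IAO basis, by charge the IAO charge. Along the path the pairs to look at are N7 with C5 and N4 with C9. 3% of the way along the stretch of the path in which the bonds change, the electronic energy at B3LYP-D3(BJ)/def2-SVP in the gas phase lies 7.9 kcal/mol above the complex of the two partners; N7-C5 measures 2.48 Å (bond order 0.08), N4-C9 measures 2.75 Å (0.04).

How high does the path climb? The calculation gives a barrier of 16.0 kcal/mol at B3LYP-D3(BJ)/def2-SVP in the gas phase, in electronic energy, above the complex of the two partners. Beside it stands a barrier of 19.8 kcal/mol at ωB97M-V/def2-TZVP//B3LYP-D3(BJ)/def2-SVP in the gas phase, in electronic energy, above the complex of the two partners. Where does the transition state lie on the stretch in which the bonds change? The transition state comes at 45% of the stretch of the path in which the bonds change. What share of their change in bond order have the two forming bonds made at the transition state? The two forming bonds have made 34% of their change in bond order at the transition state, on average: by that measure (under 40% early, over 60% late) it is early; where it lies on the way, in per cent of the stretch, is another measure. The reacting atoms there form a ring of five atoms, and the shape is s-cis: the non-reacting carbonyl group on C9 has its oxygen on the same side of its bond to C9 as the double bond C5-C9.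

The path has a single stage. Then the atoms to look at are again N7, C5, N4 and C9. 99% of the way along the stretch of the path in which the bonds change, the electronic energy at B3LYP-D3(BJ)/def2-SVP in the gas phase lies 15.7 kcal/mol below the complex of the two partners; N7-C5 measures 1.50 Å (bond order 0.94), N4-C9 measures 1.61 Å (0.90). At 99% of that stretch the path is not yet at its end: the energy there lies 5.0 kcal/mol above the minimum at the product end of the path. The step comes with a reaction energy of -20.7 kcal/mol at B3LYP-D3(BJ)/def2-SVP in the gas phase, in electronic energy, between the minima at the two ends of the path.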